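`FC(F)(F)c1ccc([N+:4](=[CH2:6])[CH-:5]/[CH:1]=[CH:9]\[CH3:3])cc1>>FC(F)(F)c1ccc([N:4]([CH3:6])/[CH:5]=[CH:1]\[CH:9]=[CH2:3])cc1`

`c1cncc([N+:4](=[CH2:6])[CH-:5]/[CH:1]=[CH:9]\[CH3:3])c1>>c1cncc([N:4]([CH3:6])/[CH:5]=[CH:1]\[CH:9]=[CH2:3])c1`

Taken from left to right as drawn, each of the two reactions is a [1,6] shift of hydrogen from a methyl group, cis to the dipole on the far carbon of the vinyl group, to the methylene end of a vinyl azomethine ylide, giving an N-methyl-1-aminodiene.

The 4-(trifluoromethyl)phenyl member and the 3-pyridyl member share one reacting chain with the same atom labels: N4 bears the methylene carbon C6 and the chain C5, C1, C9, C3, and H3 is one of the three hydrogens on C3. On the left-hand side of each reaction stands a vinyl azomethine ylide: N4 carries a formal positive charge and a double bond to C6, C5 carries a formal negative charge, C9-C1 is the double bond of the vinyl group, and C3 is a methyl group on C9. On the right-hand side stands a neutral tertiary amine: C6 is a methyl group on N4, and C5, C1, C9 and C3 form a diene that ends in a methylene group at C3. The right-hand side has the bond H3-C6, which the left-hand side lacks, and the bond H3-C3 is gone. N4-C6 drops to a single bond, C9-C1 drops to a single bond, C1-C5 rises to a double bond and C3-C9 rises to a double bond. Both formal charges are gone.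

The one group that is changed is the aromatic ring. In the 4-(trifluoromethyl)phenyl member it is a benzene ring with the trifluoromethyl group para to the ring carbon bonded to N4; in the 3-pyridyl member it is a pyridine ring with its ring nitrogen meta to that carbon. The trifluoromethyl group and the ring nitrogen are bonded to none of the atoms whose bonds change. On both sides of each reaction the ring stands directly on N4, an atom whose bonds change.

The four numbers rest on the structures optimised at B3LYP-D3(BJ)/def2-SVP; either member's reaction energy is a difference between the reactant and the product, each at its lowest located minimum: right-hand side less left-hand side; lower means further towards the negative; at 1.0 kcal/mol or less apart, two reaction energies are too close to call; the four reaction energies are electronic energies, computed for the gas phase. At B3LYP/def2-SVP the 4-(trifluoromethyl)phenyl member shows a reaction energy of -27.3 kcal/mol, the 3-pyridyl member one of -25.5 kcal/mol: a difference of 1.8 kcal/mol, and the 4-(trifluoromethyl)phenyl member lies lower. The reaction energies at B3LYP-D3(BJ)/def2-SVP are -28.3 kcal/mol (the 4-(trifluoromethyl)phenyl member) and -26.1 kcal/mol (the 3-pyridyl member): the 4-(trifluoromethyl)phenyl member is lower in reaction energy by 2.2 kcal/mol. The difference, the 3-pyridyl member's reaction energy less the 4-(trifluoromethyl)phenyl member's, is itself a reaction energy: that of a formal exchange, the 3-pyridyl member's reaction run forwards and the 4-(trifluoromethyl)phenyl member's run backwards. Between B3LYP/def2-SVP and B3LYP-D3(BJ)/def2-SVP the shifts in reaction energy are -1.0 kcal/mol for the 4-(trifluoromethyl)phenyl member, -0.6 kcal/mol for the 3-pyridyl member; that takes the difference from +1.8 kcal/mol to +2.2 kcal/mol: a change of 0.4 kcal/mol. From 63 reactions of this class 58 pairs were formed and counted: a reaction energy shifts by 1.0 kcal/mol in the median, a difference by 0.4 kcal/mol (sizes only); eight in ten differences change by 1.0 kcal/mol at most; 50 pairs can be ranked at B3LYP/def2-SVP, and at B3LYP-D3(BJ)/def2-SVP the ranking is unchanged in 49, reversed in none and lost, as too close, in 1; this pair was itself counted for the class. If a further pair from the class is to be judged, the difference at B3LYP/def2-SVP is kept as the estimate at B3LYP-D3(BJ)/def2-SVP, with 1.0 kcal/mol either way covering eight cases out of ten; the lower member stays the lower in 49 of 50 pairs that can be ranked; a difference changes by 0.4 kcal/mol in the median, a reaction energy on its own shifts by 1.0 kcal/mol: at least twice as much; the 1.0 kcal/mol reflects how the differences scatter, not how accurate either level is. In this pair the difference changes by 0.4 kcal/mol, within the rule's 1.0 kcal/mol; the ranking is the same both times: the 4-(trifluoromethyl)phenyl member lies lower at B3LYP/def2-SVP and at B3LYP-D3(BJ)/def2-SVP.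

How often such an estimate holds was counted on some computed cases of the class; for further cases it may hold less often.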